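The ring of reacting atoms at the saddle point of `Fc1ccccc1[CH2:9][CH2:1][O:5][CH:2]=[O:8]>>[OH:8][CH:2]=[O:5].Fc1ccccc1[CH:9]=[CH2:1]` has six members: H9, C9, C1, O5, C2 and O8. The step drawn here, read from left to right, is an ester pyrolysis (syn elimination of an acid from a carboxylic or carbonic ester).

The reactant, `[O:8]=[CH:2][O:5][CH2:1][CH2:9]c1ccccc1F`, is the formate ester of an alcohol whose two-carbon chain carries an aryl group at its far end. That aryl group is a benzene ring with a fluorine ortho to the chain. C9 is the benzylic carbon: it bears the aryl group, C1, H9 and one further hydrogen. C1 is a methylene carbon, bonded to C9 and to the ester oxygen O5. O5 links C1 to C2, the formyl carbon, which bears one hydrogen and the carbonyl oxygen O8. No carbon substituent stands on C2. The fluorine and the aryl carbons lie outside the reacting atoms, although the aryl group is attached directly to C9. H9 is one of the two hydrogens on C9, and in the reactant O8 is joined to C9 through the chain of C2, O5 and C1.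

Two bonds break and one forms. H9-C9 breaks and H9-O8 forms, which places the hydrogen on the former carbonyl oxygen. C1-O5 breaks, which separates the ester oxygen from the two-carbon chain. Three further bonds change their order in the same step: C9-C1 rises to a double bond, O5-C2 rises to a double bond, and C2-O8 drops to a single bond. The two oxygens on C2 thereby exchange their roles. The products are formic acid, `[O:5]=[CH:2][OH:8]`, with a new hydroxyl group at O8, and ortho-fluorostyrene, `C=Cc1ccccc1F`, with a new carbon-carbon double bond attached to the aryl group.

In this class one molecule passes through the saddle point; level, geometries and harmonic frequencies: B3LYP-D3(BJ)/def2-SVP; an ideal gas, 298.15 K, 1 atm; barriers count from the reactant at its lowest located minimum. Added here are the changes in zero-point energy and thermal enthalpy and the entropy term, which is minus the temperature times the change in entropy. The barrier goes from 46.7 kcal/mol in electronic energy to 42.6 kcal/mol in free energy: by -4.1 kcal/mol. 208 reactions of the class are counted: their median correction is -4.8 kcal/mol, and four of five run from -5.8 kcal/mol to -3.8 kcal/mol; here it lies inside that range. A margin of 1.0 kcal/mol around the electronic barrier less 4.8 kcal/mol took in at least four in five of these reactions: keep it for a further reaction. Here: 41.9 kcal/mol with the median correction, 42.6 kcal/mol by the calculation: 0.7 kcal/mol apart, inside the margin.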